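`CCC(=O)[C:5]1=[C:3](c2ccccc2)[CH2:2][C:9](=[O:7])[CH2:1]1>>CCC(=O)[C:5]([C:3](c1ccccc1)=[CH2:2])=[CH2:1].[C-:9]#[O+:7]`

`O=C[C:5]1=[C:3](c2ccccc2)[CH2:2][C:9](=[O:7])[CH2:1]1>>O=C[C:5]([C:3](c1ccccc1)=[CH2:2])=[CH2:1].[C-:9]#[O+:7]`

Taken from left to right as drawn, each of the two reactions is a cheletropic loss of carbon monoxide from a cyclic ketone to a diene.

One group separates the two structures: the propanoyl member carries a propanoyl group on C5 where the formyl member carries a formyl group. On the left-hand side of each reaction stands a single molecule, a five-membered ring ketone. The ring carbonyl carbon is C9, with its oxygen O7, and it is bonded to the two ring methylene carbons C1 and C2. C3 and C5 complete the ring and are joined by the ring double bond. On the right-hand side stand two molecules: an open-chain diene, and carbon monoxide made up of C9 and O7. The same bonds change in both members. C2-C9 breaks and C1-C9 breaks, and the ring is gone. C2-C3 rises to a double bond, and C5-C1 rises to a double bond. C3-C5 drops to a single bond, the link between those two double bonds of the diene. C9-O7, drawn double on the left-hand side, is drawn triple on the right-hand side. C5 is itself an atom whose bonds change, and the varied group stands directly on it on both sides: on the ring double bond at the left, and at the right on an inner carbon of the diene, with C1 as the methylene end beside it.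

In the solvent model no structure is relaxed again: reactants and products stand as optimised in the gas phase; reaction energies are ranked with their signs, the more negative being the lower, and not ranked at 1.0 kcal/mol or less apart; the level B3LYP-D3(BJ)/def2-SVP and electronic energy are common to the four reaction energies; either member's reaction energy is a difference between the separate, relaxed molecules of the two sides: right-hand side less left-hand side.

In the gas phase the reaction energy of the propanoyl member is 32.1 kcal/mol and that of the formyl member 33.9 kcal/mol; the two differ by 1.8 kcal/mol, with the propanoyl member the lower.

The propanoyl member's reaction energy in a conductor-like polarizable continuum model of acetonitrile amounts to 35.0 kcal/mol, the formyl member's to 37.4 kcal/mol, so that the propanoyl member lies 2.4 kcal/mol lower.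

On paper, the formyl member's reaction forwards and the propanoyl member's backwards add up to an exchange, whose energy is the formyl member's reaction energy less the propanoyl member's.

The propanoyl member's reaction energy shifts by +2.9 kcal/mol between the gas phase and the conductor-like model of acetonitrile; the formyl member's shifts by +3.5 kcal/mol: the difference goes from +1.8 kcal/mol to +2.4 kcal/mol, a change of 0.6 kcal/mol.

In this class, where 320 pairs of 264 reactions are counted, the median sizes are 2.3 kcal/mol for the shift of a reaction energy and 0.4 kcal/mol for the change of a difference; in eight pairs out of ten the change stays at 0.9 kcal/mol or less; of 192 pairs with a lower member in the gas phase, that member is still the lower in the conductor-like model of acetonitrile in 175, the other one in none, and the call is too close in 17; this pair was itself counted for the class.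

Given a further pair from this class, carry the difference in the gas phase over unchanged; eight times out of ten the difference in the conductor-like model of acetonitrile lies within 0.9 kcal/mol of that; in 175 of the 192 ranked pairs the lower member stays the same; one reaction energy alone shifts by 2.3 kcal/mol in the median, at least double the 0.4 kcal/mol of a difference; the accuracy of the continuum model is not what these counts test.

For this pair the rule is off by 0.6 kcal/mol, a miss within the 0.9 kcal/mol that covers eight pairs in ten; the ranking is the same both times: the propanoyl member lies lower in the gas phase and in the conductor-like model of acetonitrile.

How often such an estimate holds was counted on some computed cases of the class; for further cases it may hold less often.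

B3LYP-D3(BJ)/def2-SVP puts the gas-phase reaction energies too high: on the same geometries ωB97M-V/def2-TZVP gives +26.1 kcal/mol for the propanoyl member and +28.0 kcal/mol for the formyl member.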